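`CC(C)[C@@H]1[C@@H]([N+](=O)[O-])[C@H:3]2[N:2]=[N:8][C@:1]1(C)[N:9]=[N:4]2`

Look at the drawing with me and start at the two bridgehead carbons. C1 carries a methyl group and C3 carries a hydrogen. The ring carbon next to C1 bears the isopropyl group, and the ring carbon next to C3 bears the nitro group. Two nitrogen bridges span C1 and C3: one runs through N8 and N2, the other through N9 and N4. Here is the step as drawn: `CC(C)[C@@H]1[C@@H]([N+](=O)[O-])[C@H:3]2[N:2]=[N:8][C@:1]1(C)[N:9]=[N:4]2>>CC(C)[C@@H]1[C@@H]([N+](=O)[O-])[CH:3]=[N:2][N:8]=[C:1]1C.[N:4]#[N:9]`

As drawn, from left to right, this step is a retro-Diels-Alder loss of dinitrogen from the bicyclic adduct of an azine and an alkene.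

What has to change? C1-N9 breaks and N4-C3 breaks, so N9 and N4 leave as dinitrogen. N9-N4 becomes the triple bond of that molecule. In the ring left behind, C1-N8 rises to a double bond, C3-N2 rises to a double bond, and N2-N8 drops to a single bond. The product keeps a six-membered ring.

What might you estimate from the drawing alone? The forecaster reasoned that the bridge would leave readily and expected a low barrier. It thought that the new triple bond and the conjugated ring would make the reaction energy large and negative.

Now to the energies. Barriers are counted from the reactant at its lowest located minimum; unless something else is named they are given in electronic energy, in the gas phase, at ωB97M-V/def2-TZVP//B3LYP-D3(BJ)/def2-SVP. For this saddle point the calculation gives a barrier of 12.6 kcal/mol in electronic energy above the reactant at its lowest located minimum at ωB97M-V/def2-TZVP//B3LYP-D3(BJ)/def2-SVP in the gas phase. The blind forecast of 14.0 kcal/mol for the barrier in electronic energy above the reactant at its lowest located minimum at ωB97M-V/def2-TZVP//B3LYP-D3(BJ)/def2-SVP in the gas phase was 1.4 kcal/mol too high, which counts as a hit.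

Where does the count start? Take the end of the path itself as your zero and you get a barrier of 12.6 kcal/mol in electronic energy above the minimum at the reactant end of the path at ωB97M-V/def2-TZVP//B3LYP-D3(BJ)/def2-SVP in the gas phase.

What if you keep the geometries and change the method? The barrier in electronic energy above the reactant at its lowest located minimum in the gas phase, always with the saddle point and the minima on both sides as optimised at B3LYP-D3(BJ)/def2-SVP, comes to 9.9 kcal/mol at B3LYP-D3(BJ)/def2-SVP, 8.4 kcal/mol at B3LYP-D3(BJ)/def2-TZVP, 14.2 kcal/mol at ωB97X-D/def2-SVP and 12.6 kcal/mol at ωB97M-V/def2-TZVP. Take the changes one at a time. In electronic energy in the gas phase, the change from B3LYP-D3(BJ)/def2-SVP to B3LYP-D3(BJ)/def2-TZVP//B3LYP-D3(BJ)/def2-SVP lowers the barrier, counted from the reactant at its lowest located minimum, by 1.5 kcal/mol. Next, in electronic energy in the gas phase, the change from B3LYP-D3(BJ)/def2-SVP to ωB97X-D/def2-SVP//B3LYP-D3(BJ)/def2-SVP raises the barrier, counted from the reactant at its lowest located minimum, by 4.3 kcal/mol.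

What about a surrounding medium? Four continuum settings answer that, two for each medium. Going from the gas phase to a conductor-like polarizable continuum model of acetonitrile at B3LYP-D3(BJ)/def2-SVP, in electronic energy, moves the barrier, counted from the reactant at its lowest located minimum, by 0.1 kcal/mol, which counts as about the same. Its companion model reads the same medium this way: going from the gas phase to the SMD (solvation model based on density) continuum model of acetonitrile at B3LYP-D3(BJ)/def2-SVP, in electronic energy, moves the barrier, counted from the reactant at its lowest located minimum, by 0.2 kcal/mol, which counts as about the same. The second medium comes next: going from the gas phase to a conductor-like polarizable continuum model of toluene at B3LYP-D3(BJ)/def2-SVP, in electronic energy, moves the barrier, counted from the reactant at its lowest located minimum, by 0.0 kcal/mol, which counts as about the same. Finally, going from the gas phase to the SMD (solvation model based on density) continuum model of toluene at B3LYP-D3(BJ)/def2-SVP, in electronic energy, moves the barrier, counted from the reactant at its lowest located minimum, by 0.1 kcal/mol, which counts as about the same.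

Where does the step lead? The path ends with a reaction energy in electronic energy between the minima at the two ends of the path at ωB97M-V/def2-TZVP//B3LYP-D3(BJ)/def2-SVP in the gas phase that comes to -36.4 kcal/mol. The geometry's own method has a reaction energy in electronic energy between the minima at the two ends of the path at B3LYP-D3(BJ)/def2-SVP in the gas phase that comes to -34.2 kcal/mol. You also find a reaction energy in electronic energy between the separate, relaxed molecules of the two sides at ωB97M-V/def2-TZVP//B3LYP-D3(BJ)/def2-SVP in the gas phase that comes to -35.6 kcal/mol. The blind forecast of -48.0 kcal/mol for the reaction energy in electronic energy between the separate, relaxed molecules of the two sides at ωB97M-V/def2-TZVP//B3LYP-D3(BJ)/def2-SVP in the gas phase was 12.4 kcal/mol too low.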